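In `COC[C:1](C1CCC1)=[O+:4][BH3-:9]>>COC[C@@H:1](C1CCC1)[O:4][BH2:9]`, the reacting carbon C1 carries two groups besides O4: a methoxymethyl group, attached through its methylene carbon, and a cyclobutyl ring, attached through one ring carbon. O4 is joined to C1 by a double bond and to B9 by a single bond, and it bears the formal positive charge of the reactant. B9 bears the formal negative charge and three hydrogens, one of which is named H9. As drawn, from left to right, this step is a hydride shift from boron to carbon in the Lewis adduct of a borane and a carbonyl compound.

In the reactant, the atoms H9, B9, O4 and C1 make up a chain of three bonds, with H9 at one end and C1 at the other. The ether oxygen of the methoxymethyl group stands two bonds from C1 and carries a methyl group on its far side. One bond forms and one breaks in this step: the new bond is H9-C1, and B9-H9 is lost. C1-O4 drops to a single bond, while O4 and B9 are joined by a line drawn single in both structures. In the product, `[BH2:9][O:4][C@@H:1](COC)C1CCC1`, C1 bears four different substituents and is drawn as a stereocentre of one configuration. B9 there has two hydrogens, and the formal charges on O4 and B9 are gone. The ring of four carbons and the methoxymethyl group are drawn alike on both sides of the arrow.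

On geometries from B3LYP-D3(BJ)/def2-SVP throughout: electronic energies in the gas phase, with barriers from the reactant at its lowest located minimum. This step's barrier reads 17.0 kcal/mol at B3LYP-D3(BJ)/def2-SVP and 14.7 kcal/mol at ωB97M-V/def2-TZVP, a move by -2.3 kcal/mol. The 120 steps of its class computed alike show -1.8 kcal/mol in the median for that change, eight of ten between -2.6 kcal/mol and -0.8 kcal/mol: this step lies inside that span. Add the class's median to a barrier at B3LYP-D3(BJ)/def2-SVP: in eight of ten or more of these steps the sum lay within 1.0 kcal/mol of the barrier at ωB97M-V/def2-TZVP; on a next step of the class allow for as much. On this step itself 17.0 kcal/mol with the median added gives 15.2 kcal/mol, 0.5 kcal/mol from the 14.7 kcal/mol at ωB97M-V/def2-TZVP: within that allowance; taken as it is, the barrier at B3LYP-D3(BJ)/def2-SVP misses that at ωB97M-V/def2-TZVP by 2.3 kcal/mol; this step is itself among the 120 steps counted.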